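The question is what sits at the reacting atoms of this step, and which bonds change between which atoms. The step as drawn is `C[N+:8](=[CH2:4])[C-:2](C#N)[C:6](C(F)(F)F)=[O:5]>>C[N:8]1[CH2:4][O:5][C:6](C(F)(F)F)=[C:2]1C#N`. As drawn, from left to right, this step is a ring closure of an acyl azomethine ylide to a 4-oxazoline. In the ylide, the methylene carbon C4 is doubly bonded to N8, which carries a methyl group and the positive formal charge. N8 is also bonded to C2, the carbon with the negative formal charge. C2 bears a cyano group and the acyl carbon C6, and C6 carries a trifluoromethyl group and is doubly bonded to O5. The one bond that forms is C4-O5, which joins the methylene end to the acyl oxygen. N8-C4 drops to a single bond. C6-O5 drops to a single bond as well. C2-C6 rises to a double bond. The product carries no formal charge, and its five-membered ring holds N8, C4, O5, C6 and C2. The level is B3LYP-D3(BJ)/def2-SVP throughout, and the kind of energy is electronic; a barrier is counted from the reactant at its lowest located minimum; the structures are the gas-phase ones throughout, and a solvent model is laid on them in single-point calculations. For this step the calculation gives a barrier of 11.0 kcal/mol in the gas phase and of 12.6 kcal/mol in a conductor-like polarizable continuum model of acetonitrile: the change of medium shifts the barrier by +1.6 kcal/mol. Across the 43 steps counted in this class, the shift of the barrier has +1.2 kcal/mol as its median and +0.4 kcal/mol to +2.0 kcal/mol as the span of eight in ten; this step, itself counted, lies within that span. Should a further step of the class come up, the class's rule gives that step's barrier in the conductor-like model of acetonitrile as the one in the gas phase plus 1.2 kcal/mol, plus or minus 0.8 kcal/mol, the span's greatest distance from the median; what the margin covers is the shift's spread among the counted steps, not a model's error; the margin of this class is larger than half of its median shift (0.8 kcal/mol against 1.2 kcal/mol): in eight of ten counted steps the barrier shifts the same way, by +0.4 kcal/mol at one end and +2.0 kcal/mol at the other. Taking this step as the case, 11.0 kcal/mol plus 1.2 kcal/mol is 12.2 kcal/mol; in the conductor-like model of acetonitrile the calculation finds 12.6 kcal/mol; the gap, 0.4 kcal/mol, lies inside the margin; had nothing been added, 1.6 kcal/mol would lie between the two.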